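Note to self: start with the groups, all read from `CC(C)C[C@H:5]([CH3:9])[N+:2](C)(C)[O-:3]>>CC(C)C[CH:5]=[CH2:9].C[N:2](C)[OH:3]`. The reactant is an amine oxide. N2 bears a formal plus charge, two methyl groups, O3 and C5. O3 bears a formal minus charge and has no other partner. C5 is a stereocentre with four different groups on it: N2, one hydrogen, the methyl carbon C9 and an isobutyl chain, which is a methylene joined to a carbon with two methyl groups. C9 bears three hydrogens, and the one that moves is called H9. The drawing has no ring anywhere and no double bond on the left.

Walk along the chain from the oxygen: O3, N2, C5, C9, H9. The oxygen and the hydrogen it takes belong to the same molecule. The left side shows one species, so no second reagent appears in this step.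

The right side shows two neutral molecules. One is `[CH2:9]=[CH:5]CC(C)C`, a hydrocarbon with a terminal double bond: C9 is the methylene end, and C5 bears one hydrogen and the isobutyl chain. The other is `C[N:2](C)[OH:3]`, a hydroxylamine: N2 keeps its two methyl groups, and O3 bears the former H9. N2 has four partners on the left and three on the right. O3 has one partner on the left and two on the right. On the right C5 is not a stereocentre.

Now the bookkeeping. H9-O3 forms. H9-C9 breaks. C5-N2 breaks. C9-C5 rises to a double bond. The carbon that gives up the hydrogen and the carbon that gives up the nitrogen are neighbours, so the double bond lies between them. That makes one bond formed and two broken, all in the same step: this is a Cope elimination. The isobutyl chain and the methyl groups on N2 come through as drawn.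

Energies are electronic, at B3LYP-D3(BJ)/def2-SVP; the barrier is counted from the minimum at the reactant end of the path; each number in a solvent rests on single points at the gas-phase geometries and is set against the gas phase; 0.5 kcal/mol or less counts as about the same. The calculation finds a barrier of 17.3 kcal/mol in the gas phase. The conductor-like model raises the barrier by 5.4 kcal/mol in acetonitrile and raises it by 2.9 kcal/mol in toluene. SMD raises the barrier by 3.7 kcal/mol in acetonitrile and raises it by 1.4 kcal/mol in toluene. The two continuum models part most for acetonitrile: SMD gives a barrier 1.7 kcal/mol lower than the conductor-like model. The charges are IAO charges. The named atoms are N2, O3, C5, C9 and H9: H9-O3 forms, H9-C9 and C5-N2 break, and C9-C5 rises to a double bond. The named atoms bear 0.22 e less charge, whatever its sign, at the transition state than at the reactant end of the path. In every 100 of the 7,221 steps computed alike whose named atoms bear over 0.10 e less charge, signs aside, at the transition state, acetonitrile in the conductor-like model lowers the barrier in 31, raises it in 32 and leaves it about the same in 37: this step belongs to the 32 with the higher barrier; in SMD acetonitrile raises this step's barrier. On the same geometries the more reliable ωB97M-V/def2-TZVP gives this step a gas-phase barrier of 26.7 kcal/mol.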